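In `CC(C)/[CH:6]=[S+:3]/[O-:8].C[C:5]#[C:4]C=O>>CC(C)[C@@H:6]1[S:3][O:8][C:4](C=O)=[C:5]1C`, an isopropyl group and one hydrogen sit on C6, the carbon end of the chain C6, S3, O8, while a methyl group sits on C5 and a formyl group on C4, the two ends of the triple bond C5-C4. The chain is drawn with a double bond from C6 to S3, a formal positive charge on S3 and a formal negative charge on O8, and S3 and O8 are joined by a single bond. The ends of that chain are C6 and O8, with S3 between them. Neither C5 nor C4 bears a hydrogen.

Which carbon meets which end? As drawn, C6 is bonded to C5 in the product and O8 is bonded to C4, so the carbon with the isopropyl group joins the carbon with the methyl group, and the carbon with the formyl group takes the oxygen. C6-C5 forms and O8-C4 forms: two new bonds, each joining one end of the chain to one end of the triple bond. C6-S3 drops to a single bond. C5-C4 drops to a double bond. S3-O8 is drawn as a single bond on both sides.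

Counting round the product gives C6, S3, O8, C4, C5 and back to C6, a ring of five atoms that holds one double bond, between C4 and C5. The formyl group stays on C4, next to the ring oxygen, the methyl group stays on C5, and the isopropyl group stays on C6, which keeps its hydrogen and is a stereocentre as drawn. The product is drawn with no formal charges. The calculation links the two sides through one saddle point, at which the reacting atoms C6, S3, O8, C4 and C5 form a ring of five atoms.

No structure was relaxed in a solvent: each number there rests on single points at the gas-phase geometries and is set against the gas phase; energies are electronic, at B3LYP-D3(BJ)/def2-SVP, the barrier counted from the complex of the two partners; 0.5 kcal/mol or less counts as about the same. The calculation gives a barrier of 16.5 kcal/mol in the gas phase. The conductor-like model raises the barrier by 1.6 kcal/mol in acetonitrile and raises it by 0.8 kcal/mol in toluene. SMD raises the barrier by 1.6 kcal/mol in acetonitrile and raises it by 1.0 kcal/mol in toluene. The conductor-like model and SMD lie within 0.5 kcal/mol of each other in the barrier, for each solvent. Charges are IAO charges. The labelled atoms are C6, S3 and O8 of the chain and C5 and C4 of the triple bond as drawn: at them C6-C5 and O8-C4 form, C6-S3 drops to a single bond, C5-C4 drops to a double bond, and S3-O8 is drawn single on both sides. The labelled atoms bear 0.44 e less charge, whatever its sign, at the transition state than at the reactant end of the path. In every 100 steps computed alike whose labelled atoms bear over 0.10 e less charge, signs aside, at the transition state, acetonitrile in the conductor-like model lowers the barrier in 31, raises it in 33 and leaves it about the same in 36: this step belongs to the 33 with the higher barrier; in SMD acetonitrile raises this step's barrier. Oxidised sulfur needs a larger basis than def2-SVP. B3LYP-D3(BJ)/def2-SVP puts this step's gas-phase barrier too low: on the same geometries ωB97M-V/def2-TZVP gives 24.6 kcal/mol.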